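Across this step every bond stays in place, and the aromatic ring, its two methoxy groups, the amide and the carboxylic acid keep their connections in `COc1ccc(NC(=O)[CH2:2][C:8]2([CH2:6]C(=O)O)[CH2:1][CH2:3][CH2:4][CH2:5][CH2:7]2)cc1OC`. The source of the structures and energies is the neural network potential OrbMol v2. The ring atoms run C8-C1, C1-C3, C3-C4, C4-C5, C5-C7 and C7-C8, and only C8 carries substituents; the other ring members are methylene groups. The motion is a cyclohexane ring moving out of its chair. C8 is quaternary: C2 leads through a carbonyl to the amide nitrogen and the dimethoxyphenyl ring, while C6 leads to the carboxylic acid. Neither arm belongs to the moving part, yet both ride on it. The drawing leaves several matters open. Which of the two arms on C8 points out from the ring, and which lies along its axis? In the chair, C2 on C8 is equatorial and C6 on C8 is axial. Is this chair the favoured one? Whether this chair is the lower of the two was not computed. What shape does the ring reach at the far end of the step? The ring begins as a chair and finishes as a twist-boat. How far does the pucker of the ring go along the way? In the chair the ring's puckering amplitude is 0.56 Å, at the transition state 0.58 Å, in the twist-boat 0.76 Å. The potential stands in for ωB97M-V in def2-TZVPD. The energies follow along the same path, with all three points taken on one footing. Barriers count from the starting minimum, as gas-phase electronic energy. The ring crosses a 9.8 kcal/mol barrier. The path began from one initial conformer. The step ends 5.8 kcal/mol above its start. The twist-boat holds a return barrier of 4.0 kcal/mol. This is the first leg of a ring inversion; the way on to the other chair was not computed.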